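`CC(C)(C)O[CH2:3][C:2](=O)[N:8]=[N+:9]=[N-:6]`

Let us look at the board. C2 carries a carbonyl oxygen and, through N8, the azide chain N8, N9, N6. Next to it stands the methylene C3, which carries the oxygen of a tert-butoxy group. Here is the whole step: `CC(C)(C)O[CH2:3][C:2](=O)[N:8]=[N+:9]=[N-:6]>>CC(C)(C)O[CH2:3][N:8]=[C:2]=O.[N:9]#[N:6]`.

The step drawn here, read from left to right, is a Curtius rearrangement.

Reading the labels, we see one bond form, C3-N8, and two break, C3-C2 and N8-N9. C3 thus moves from C2 to N8, and C2-N8 rises to a double bond. N9 and N6 leave as `N#N`.

So we have one saddle point between these structures, and several questions to put to it. How high is it? What number do we quote once the vibrations and the temperature enter? And how far does that number move when only the method for the energy changes?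

Let us fix our convention: what follows is electronic energy at ωB97M-V/def2-TZVP on geometries from B3LYP-D3(BJ)/def2-SVP in the gas phase wherever nothing else is named, with each barrier counted from the reactant at its lowest located minimum. The step then has a barrier in electronic energy above the reactant at its lowest located minimum at ωB97M-V/def2-TZVP//B3LYP-D3(BJ)/def2-SVP in the gas phase that comes to 28.9 kcal/mol.

Now we go through the kinds of energy one at a time. With the vibrations at their zero point, we write a barrier in electronic energy with zero-point energy above the reactant at its lowest located minimum at ωB97M-V/def2-TZVP//B3LYP-D3(BJ)/def2-SVP in the gas phase that comes to 26.3 kcal/mol.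

The enthalpy of activation is the heat that must go in to take a mole of reactant to the saddle point at constant pressure, so it adds the zero-point and thermal terms to the electronic energy of each structure.

For our step, we write a barrier in enthalpy above the reactant at its lowest located minimum at ωB97M-V/def2-TZVP//B3LYP-D3(BJ)/def2-SVP in the gas phase that comes to 26.7 kcal/mol.

The next line on the board holds a barrier in free energy (harmonic, 1 atm) above the reactant at its lowest located minimum at ωB97M-V/def2-TZVP//B3LYP-D3(BJ)/def2-SVP in the gas phase that comes to 25.4 kcal/mol. Changing the treatment of the low modes, we write a barrier in free energy (low modes after Grimme, 1 atm) above the reactant at its lowest located minimum at ωB97M-V/def2-TZVP//B3LYP-D3(BJ)/def2-SVP in the gas phase that comes to 25.7 kcal/mol.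

Then comes the standard state, where we write a barrier in free energy (harmonic, 1 M) above the reactant at its lowest located minimum at ωB97M-V/def2-TZVP//B3LYP-D3(BJ)/def2-SVP in the gas phase that comes to 25.4 kcal/mol, and with both changes made, a barrier in free energy (low modes after Grimme, 1 M) above the reactant at its lowest located minimum at ωB97M-V/def2-TZVP//B3LYP-D3(BJ)/def2-SVP in the gas phase that comes to 25.7 kcal/mol.

Now we keep every geometry and change only the method for the energy. On the geometries optimised at B3LYP-D3(BJ)/def2-SVP, the saddle point's and those of the minima on both sides, the barrier in electronic energy above the reactant at its lowest located minimum in the gas phase comes to 35.0 kcal/mol at B3LYP-D3(BJ)/def2-SVP, 29.6 kcal/mol at B3LYP-D3(BJ)/def2-TZVP, 30.7 kcal/mol at M06-2X/6-311+G(d,p), 33.2 kcal/mol at ωB97X-D/def2-TZVP and 28.9 kcal/mol at ωB97M-V/def2-TZVP.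

We take the shifts one at a time. In electronic energy in the gas phase, the change from B3LYP-D3(BJ)/def2-SVP to B3LYP-D3(BJ)/def2-TZVP//B3LYP-D3(BJ)/def2-SVP lowers the barrier, counted from the reactant at its lowest located minimum, by 5.3 kcal/mol. Next, in electronic energy in the gas phase, the change from B3LYP-D3(BJ)/def2-SVP to M06-2X/6-311+G(d,p)//B3LYP-D3(BJ)/def2-SVP lowers the barrier, counted from the reactant at its lowest located minimum, by 4.2 kcal/mol. Last, in electronic energy in the gas phase, the change from B3LYP-D3(BJ)/def2-SVP to ωB97X-D/def2-TZVP//B3LYP-D3(BJ)/def2-SVP lowers the barrier, counted from the reactant at its lowest located minimum, by 1.8 kcal/mol.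

Where does the step lead? With `CC(C)(C)OCN=C=O` and `N#N` formed, the path ends at a -50.3 kcal/mol reaction energy in electronic energy between the minima at the two ends of the path at B3LYP-D3(BJ)/def2-SVP in the gas phase. For those two ends we also write a -58.8 kcal/mol reaction energy in electronic energy between the minima at the two ends of the path at ωB97M-V/def2-TZVP//B3LYP-D3(BJ)/def2-SVP in the gas phase.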